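`C[N:6](O)[CH2:5][C:9](C)(C)[C:7]#N`

Start with what is drawn. N6 carries a methyl group and a hydroxyl group. N6 is also bonded to C5, a methylene carbon. C5 is bonded to C9, a quaternary carbon. C9 carries two methyl groups and the cyano group, whose carbon is C7. That is the whole molecule. The reaction as drawn is `C[N:6](O)[CH2:5][C:9](C)(C)[C:7]#N>>C[C:9](C)=[CH2:5].C[N:6](O)[C:7]#N`.

I read the two sides against each other. The right side has two molecules. The alkene `[CH2:5]=[C:9](C)C` holds C9 and C5, joined by a double bond. The other molecule, `C[N:6](O)[C:7]#N`, holds N6, now bonded to the cyano carbon C7. So I can list the changes. N6-C7 forms. C9-C7 breaks. C5-N6 breaks. C9-C5 rises to a double bond. That makes one bond formed and two broken. The cyano group has moved from C9 to N6. The transition state has a ring of four atoms: N6, C5, C9 and C7.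

What would one guess from this alone? The forecaster reasoned that a four-centre transfer through a single transition state should be costly. It argued that the cyano group would be forced to bend away from its linear preference. It thought that the methyl groups on C9 and the groups on N6 would help only modestly. It reasoned that cutting C9-C7 and C5-N6 in the same step should add to that cost. It judged the barrier from these costs. The forecaster expected C5-N6 to lengthen first because the nitrogen bearing an oxygen should be the better leaving fragment. It reasoned that the cyano transfer from C9 to N6 would come in a second, later phase. It pictured a late transition state on a path with two stages.

Now I walk the path. I need the conventions in place. The level is B3LYP-D3(BJ)/def2-SVP in the gas phase and the energies are given in electronic energy, unless something else is named; a barrier is counted from the minimum at the reactant end of the path. Charges are IAO charges and bond orders are Wiberg bond orders in the IAO basis.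

I begin near the reactant end. I look at three things: the gap between N6 and C7, and the two bonds that must break. 1% into the stretch of the path in which the bonds change, the electronic energy at B3LYP-D3(BJ)/def2-SVP in the gas phase stands at 16.7 kcal/mol above the minimum at the reactant end of the path; N6-C7 is 2.17 Å long (bond order 0.11), C9-C7 is 1.48 Å long (0.99), C5-N6 is 1.45 Å long (0.99).

Next I go to the top of the path. I want the energy peak, and I want the same three bonds there. Where does the transition state lie? The transition state lies at 67% of the stretch of the path in which the bonds change. 67% into the stretch of the path in which the bonds change, the electronic energy at B3LYP-D3(BJ)/def2-SVP in the gas phase stands at 70.0 kcal/mol above the minimum at the reactant end of the path; N6-C7 is 1.49 Å long (bond order 0.88), C9-C7 is 1.75 Å long (0.60), C5-N6 is 2.18 Å long (0.36). The point at 67% of that stretch is not the path's end: its energy stands 49.7 kcal/mol above the minimum at the product end of the path. The step shows a 20.3 kcal/mol reaction energy in electronic energy between the minima at the two ends of the path at B3LYP-D3(BJ)/def2-SVP in the gas phase.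

How high is the barrier? The climb comes out as a 70.0 kcal/mol barrier in electronic energy above the minimum at the reactant end of the path at B3LYP-D3(BJ)/def2-SVP in the gas phase. Beside it stands a 78.2 kcal/mol barrier in electronic energy above the minimum at the reactant end of the path at ωB97M-V/def2-TZVP//B3LYP-D3(BJ)/def2-SVP in the gas phase. I write both down and move on.

On the height of the saddle, the blind forecast of 57.0 kcal/mol for the barrier in electronic energy above the minimum at the reactant end of the path at B3LYP-D3(BJ)/def2-SVP in the gas phase came out 13.0 kcal/mol too low. Its place on the path is my next check. The blind forecast that the transition state would be late holds: judged by how far the bond changes have come, the transition state is late.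

Do the bonds change together or one after the other? I take each bond in turn and note where its change reaches the midpoint. The cyano carbon has two partners, and I compare those two bonds directly. N6-C7 reaches half of its change at 42% of the stretch of the path in which the bonds change. C9-C7 reaches half of its change at 71% of that stretch. Along the path C9-C7 lags behind N6-C7.

One bond remains on my list. C5-N6 reaches half of its change at 59% of the stretch of the path in which the bonds change. As to the sequence, the blind forecast that C5-N6 would change before N6-C7 along the path has the numbers leaning against it: they put N6-C7 ahead, though not by enough on every measure for a firm call.

Last comes the shape of the path as a whole. The forecast that the path would run in two stages does not hold: along the path the bonds change in one stage.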